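Start with the groups at the reacting atoms, as you can read them off this drawing: `COc1ccc([C:1]#[C:2][CH2:7][O:3][S@:6](C)=O)cc1>>COc1ccc([C:1](=[C:2]=[CH2:7])[S@@:6](C)(=O)=[O:3])cc1`. The step drawn here, read from left to right, is a [2,3] rearrangement of a propargyl sulfinate to an allenyl sulfone.

What sits on C1? You find an aryl ring with a methoxy group para to the alkyne, and C2, joined to C1 by a triple bond. What sits next to C2? That is C7, a methylene carbon that carries O3. This oxygen links C7 to S6, and S6 bears a methyl group and one oxo oxygen of its own. The reactant is the propargyl sulfinate, with sulfur tied to the carbon chain through O3.

Now look at the product, the allenyl sulfone. C1 holds the aryl ring and S6, and C1, C2 and C7 make up the allene, with C7 as its methylene end. S6 carries the methyl group and two oxo oxygens, one of them O3.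

Which bonds change? C1-S6 forms. C7-O3 breaks. C2-C7 rises to a double bond, and O3-S6 rises to a double bond. C1-C2 is drawn triple in the reactant and double in the product. Where does the new carbon-sulfur bond stand? It stands at C1, the other end of the three-carbon unit from C7. At the saddle point, C1, C2, C7, O3 and S6 form a ring of five atoms.

Every structure stays as optimised in the gas phase; a solvent model changes the energy alone; every barrier here is an electronic energy at B3LYP-D3(BJ)/def2-SVP; every barrier is taken from the reactant at its lowest located minimum. The barrier of this step is 34.4 kcal/mol in the gas phase, 32.8 kcal/mol in a conductor-like polarizable continuum model of acetonitrile; that makes a shift of -1.6 kcal/mol. Looking at all 79 counted steps of this class, the barrier shifts by a median of -1.9 kcal/mol, in eight of ten steps by -3.1 kcal/mol to -1.3 kcal/mol; this step belongs to those counted and lies within that span. Turning to a further step of this class, take 1.9 kcal/mol off its barrier in the gas phase to estimate the one in the conductor-like model of acetonitrile; that estimate has a margin of 1.2 kcal/mol, the farthest that the span runs from its median; the margin tells how well the one medium's barrier can stand in for the other's, nothing on the continuum model's accuracy; more than half of the median shift is margin here (1.2 kcal/mol of 1.9 kcal/mol): the direction carries to a further step, the size much less so. Taking this step as the case, 34.4 kcal/mol less 1.9 kcal/mol is 32.5 kcal/mol; the barrier computed in the conductor-like model of acetonitrile is 32.8 kcal/mol, and that leaves 0.3 kcal/mol, inside the margin; the barrier in the gas phase, left as it is, lies 1.6 kcal/mol from the value computed in the conductor-like model of acetonitrile.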